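Where between reactant and product does the saddle point of this step lie?

The step is drawn as `COC(=O)C[C:7]1=[CH:5][CH2:4][S:2](=O)(=O)[C:9]1(C)C>>COC(=O)C[C:7]([CH:5]=[CH2:4])=[C:9](C)C.O=[S:2]=O`.

The step drawn here, read from left to right, is a cheletropic loss of sulfur dioxide from a 3-sulfolene to a diene.

What has to change in the bonds? The reactant `COC(=O)C[C:7]1=[CH:5][CH2:4][S:2](=O)(=O)[C:9]1(C)C` holds a five-membered ring. In that ring S2 carries two oxygens and is bonded to C4 and to C9, and a double bond joins C5 and C7. C4 and C9 are the two carbons that lose their link to sulfur: C4-S2 breaks and C9-S2 breaks. The carbon frame changes as well. On the right of the drawing, C4-C5 rises to a double bond, C7-C9 rises to a double bond, and C5-C7 drops to a single bond.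

What sits on the reacting atoms? C4 carries two hydrogens, and C9 carries two methyl groups. C5 carries one hydrogen, and C7 carries the side chain with the ester group. The two ends of the ring that lose sulfur are therefore unlike. Do their bonds to sulfur stretch alike?

The stretch starts from a C4-S2 distance of 1.83 Å at the reactant end of the path and a C9-S2 distance of 1.88 Å. The optimised saddle structure has a single imaginary frequency of 299i cm-1, and next comes C4-S2 at 2.37 Å and C9-S2 at 2.29 Å at the transition state.

Distances alone leave open how much of each bond remains. For this question, by bond order is meant the Wiberg bond order in the IAO basis, by charge the IAO charge, at B3LYP-D3(BJ)/def2-SVP. How far has each bond come? The bond order of C4-S2 at the transition state, 0.32, and that of C9-S2, 0.34, are about the same. C4-S2 stands at 58% of its change in bond order at the transition state, and C9-S2 stands at 55% of its change in bond order.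

What has happened in the carbon frame by this point? The calculation has a C4-C5 bond order of 1.40, a C7-C9 bond order of 1.27 and a C5-C7 bond order of 1.47.

What happens to the sulfur atom, which leaves with both of its oxygens? The computed charges place S2 with a charge of 1.88 e at the reactant end of the path and S2 with a charge of 1.48 e at the transition state.

Is there any halt between the two ends of the path? Along the path the bonds change in one stage. The question from the start now has its answer: the saddle point is central.

How high is the climb to that point? Unless something else is named, barriers are counted from the reactant at its lowest located minimum and given in electronic energy, in the gas phase, at ωB97M-V/def2-TZVP//B3LYP-D3(BJ)/def2-SVP. The step has a barrier that comes to 35.5 kcal/mol in electronic energy above the reactant at its lowest located minimum at ωB97M-V/def2-TZVP//B3LYP-D3(BJ)/def2-SVP in the gas phase.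

And where does the step end? The two sides stand apart by a reaction energy of 20.9 kcal/mol in electronic energy between the separate, relaxed molecules of the two sides at ωB97M-V/def2-TZVP//B3LYP-D3(BJ)/def2-SVP in the gas phase.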